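Let us put the two structures side by side on the board and begin where the forecaster began. On seeing them, the forecaster thought of a shift of the cyano group from a positively charged nitrogen to the negatively charged carbon next to it. We can read that much off the drawing ourselves. The reactant is `C=[C-:6][N+:8]([C:7]#N)=[CH2:4]`, and in it N8 carries a formal positive charge, a methylene group at C4 and the cyano carbon C7. Its neighbour C6 carries the formal negative charge and a methylene group of its own. The product is `C=[C:6]([C:7]#N)[N:8]=[CH2:4]`, with no formal charges left. The cyano group now sits on C6. So the bond C6-C7 forms, and the bond N8-C7 breaks.

How did the reasoning go from there? The forecaster argued that cancelling the two charges and gaining conjugation should make the step strongly downhill. It reasoned that a step of this kind should have a transition state close to the reactant and a barrier that is easy to cross. The forecaster pictured C7 bridging N8 and C6 at the saddle point, and it thought that the triple bond of the cyano group could take up electron density from the carbanion as the new bond forms. In the forecaster's view, the migrating carbon would then need to become neither a bare cation nor a bare anion, which should keep the barrier down. The forecaster thought that the vinyl group would spread the negative charge in the reactant (a mistake, since the lone pair on C6 is orthogonal to that group's π bond) and so should add something to the barrier. Since it expected the transition state to come early, it expected the old bond from N8 to C7 to be stretched only moderately, and it expected the new bond from C6 to C7 to be still long.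

Now we turn to the calculation, and we take the geometry before anything else. The new bond comes up at once. The optimised saddle point has C6-C7 at 1.74 Å at the transition state, and the same bond ends as C6-C7 at 1.44 Å at the product end of the path. The blind forecast of 1.95 Å for C6-C7 at the transition state came out 0.21 Å too long. Next we look at the bond that the cyano group leaves. It starts as N8-C7 at 1.37 Å at the reactant end of the path, and at the top of the path we find N8-C7 at 1.43 Å at the transition state. On that distance, the forecast of 1.68 Å for N8-C7 came out 0.25 Å too long.

Which motion carries the system over the top? The saddle point has a single imaginary frequency of 546i cm-1, and of the stretching of the two forming and breaking bonds in the imaginary mode, C6-C7 makes up 88%.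

How far along are the two bonds in electronic terms? A word on definitions is needed here: the bond orders are of Wiberg's kind, in the IAO basis and the charges are IAO charges, at B3LYP-D3(BJ)/def2-SVP. By that measure, C6-C7 has made 46% of its change in bond order at the transition state, whereas N8-C7 has made 18% of its change in bond order. We can also write the mean on the board: on average the two forming and breaking bonds stand at 32% of their change in bond order. As to where the saddle point lies along the path, the blind forecast that the transition state would be early holds: the transition state is early.

That leaves the energies, and we fix our convention once: the level is ωB97M-V/def2-TZVP//B3LYP-D3(BJ)/def2-SVP in the gas phase and the energies are given in electronic energy, unless something else is named; a barrier is counted from the minimum at the reactant end of the path. From end to end, the shift comes with a -73.5 kcal/mol reaction energy in electronic energy between the minima at the two ends of the path at ωB97M-V/def2-TZVP//B3LYP-D3(BJ)/def2-SVP in the gas phase. For the climb itself, the calculation gives a barrier of 22.6 kcal/mol in electronic energy above the minimum at the reactant end of the path at ωB97M-V/def2-TZVP//B3LYP-D3(BJ)/def2-SVP in the gas phase. For that height, the blind forecast of 14.0 kcal/mol for the barrier in electronic energy above the minimum at the reactant end of the path at ωB97M-V/def2-TZVP//B3LYP-D3(BJ)/def2-SVP in the gas phase came out 8.6 kcal/mol too low.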